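Look at the two partners in `N[C:1](N)=[NH:3].C[NH:7][CH2:5]C>>C/[N:7]=[CH:5]/C.N[CH:1](N)[NH2:3]`. In `[NH:3]=[C:1](N)N` you see C1 carrying two amino groups and a double bond to N3, and N3 carries one hydrogen. In `C[CH2:5][NH:7]C` you see N7 carrying a methyl group and H7, with C5 next to it, and C5 carries a methyl group and H5. Which bonds must change? Two bonds form, C1-H5 and N3-H7, and two break, H5-C5 and H7-N7. C5-N7 rises to a double bond, and C1-N3 drops to a single bond. At the transition state the reacting atoms make up a ring of six atoms.

What would you guess from these structures? The forecaster reasoned that the three nitrogens on C1 would make it a poor acceptor for a hydride-like hydrogen. It concluded that the step should be clearly uphill, so the transition state should sit late. The forecaster reasoned that the height of the barrier would come from this double transfer onto C1 and N3. N3 should be basic and H7 should be the more acidic hydrogen, so the forecaster expected N3-H7 to change earlier than C1-H5. Once the proton sat on N3, C1 should accept H5 much more readily. The forecaster pictured a single transition state with two stages, the proton motion leading and the hydride motion following.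

Now walk along the path with me. Unless something else is named, an energy here is an electronic energy at B3LYP-D3(BJ)/def2-SVP in the gas phase, and a barrier is counted from the complex of the two partners. The charges are IAO charges and the bond orders are of Wiberg's kind, in the IAO basis. Keep your eye on the four bonds to H7 and H5: 3% into the stretch of the path in which the bonds change, the electronic energy at B3LYP-D3(BJ)/def2-SVP in the gas phase stands at 16.3 kcal/mol above the complex of the two partners; C1-H5 is 1.92 Å long (bond order 0.04), N3-H7 is 1.73 Å long (0.10), H5-C5 is 1.12 Å long (0.89), H7-N7 is 1.02 Å long (0.81).

Where does the transition state lie? The transition state lies at 45% of the stretch of the path in which the bonds change. Turning to its position, the blind forecast that the transition state would be late does not hold: judged by how far the bond changes have come, the transition state is central.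

How high is the saddle point? The climb comes to a barrier of 49.7 kcal/mol in electronic energy above the complex of the two partners at B3LYP-D3(BJ)/def2-SVP in the gas phase. Beside it stands a barrier of 57.0 kcal/mol in electronic energy above the complex of the two partners at ωB97M-V/def2-TZVP//B3LYP-D3(BJ)/def2-SVP in the gas phase. The blind forecast of 42.0 kcal/mol for the barrier in electronic energy above the complex of the two partners at B3LYP-D3(BJ)/def2-SVP in the gas phase was 7.7 kcal/mol too low.

Do the bonds change together or one after the other? N3-H7 is half changed at 35% of the stretch of the path in which the bonds change, and C1-H5 is half changed at 48% of that stretch. Next, the shape of the path: the blind forecast that the path would run in two stages does not hold: along the path the bonds change in one stage.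

And how do N3-H7 and C1-H5 stand at the transition state? N3-H7 is further along than C1-H5 at the transition state. On the sequence of these two bonds along the path, the blind forecast that N3-H7 would change before C1-H5 along the path has the numbers leaning for it: they put N3-H7 ahead, though not by enough on every measure for a firm call.

Now read the same four bonds once more: 98% into the stretch of the path in which the bonds change, the electronic energy at B3LYP-D3(BJ)/def2-SVP in the gas phase stands at 30.8 kcal/mol above the complex of the two partners; C1-H5 is 1.11 Å long (bond order 0.85), N3-H7 is 1.03 Å long (0.86), H5-C5 is 1.83 Å long (0.07), H7-N7 is 1.92 Å long (0.06). At 98% of that stretch the path is not yet at its end: the energy there lies 11.4 kcal/mol above the minimum at the product end of the path. The calculation gives a 19.4 kcal/mol reaction energy in electronic energy between the minima at the two ends of the path at B3LYP-D3(BJ)/def2-SVP in the gas phase.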